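At the reactant end of the path lies the acylsilane `C[Si](C)(C)C[SiH2:1][C:9](C)=[O:6]`. Silicon Si1 carries two hydrogens and a methylene group, and that methylene group leads on to a trimethylsilyl group. The fourth bond at Si1 goes to the carbonyl carbon C9, which also holds a methyl group and is joined to O6 by a double bond. As drawn, Si1 and O6 are not bonded to each other: the two are linked through C9.

The step as drawn is `C[Si](C)(C)C[SiH2:1][C:9](C)=[O:6]>>C[Si](C)(C)C[SiH2:1][O:6][C:9]C`. The step drawn here, read from left to right, is a 1,2-shift of silicon from carbon to oxygen in an acylsilane.

On the right of the arrow the connectivity reads differently. Si1 is bonded to O6, O6 is bonded to C9, and C9 has kept its methyl group, so it has two bonded neighbours as drawn. The methylene link, the trimethylsilyl group and the two hydrogens on Si1 stand on both sides of the arrow alike. Reading the two sides against each other, Si1-O6 forms and Si1-C9 breaks, and the double bond C9-O6 drops to a single bond. Si1, C9 and O6 are the atoms to follow.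

For the numbers that come next, what follows is electronic energy at B3LYP-D3(BJ)/def2-SVP in the gas phase wherever nothing else is named, with each barrier counted from the minimum at the reactant end of the path. Likewise, the bond orders are of Wiberg's kind, in the IAO basis.

Where along the stretch in which the bonds change does the transition state lie? The transition state lies at 48% of the stretch of the path in which the bonds change. For the two bonds at Si1, at 48% of the stretch of the path in which the bonds change the electronic energy at B3LYP-D3(BJ)/def2-SVP in the gas phase is 36.5 kcal/mol above the minimum at the reactant end of the path, with Si1-O6 at 1.84 Å (bond order 0.44), Si1-C9 at 2.06 Å (0.46).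

How high does the transition state stand above the reactant end of the path? The calculation finds a barrier in electronic energy above the minimum at the reactant end of the path at B3LYP-D3(BJ)/def2-SVP in the gas phase that comes to 36.5 kcal/mol, and beside it stands a barrier in electronic energy above the minimum at the reactant end of the path at ωB97M-V/def2-TZVP//B3LYP-D3(BJ)/def2-SVP in the gas phase that comes to 28.8 kcal/mol.

Judged by the bond orders of the two bonds at Si1, what kind of transition state is this? The two forming and breaking bonds have made 57% of their change in bond order at the transition state, on average: by that measure (under 40% early, over 60% late) it is central; where it lies on the way, in per cent of the stretch, is another measure. The path runs in one stage.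

Past the saddle point, the same two bonds at Si1 are the ones to watch: at 99% of the stretch of the path in which the bonds change the electronic energy at B3LYP-D3(BJ)/def2-SVP in the gas phase is 33.4 kcal/mol above the minimum at the reactant end of the path, with Si1-O6 at 1.75 Å (bond order 0.63), Si1-C9 at 2.43 Å (0.12). The step as a whole carries a 32.7 kcal/mol reaction energy in electronic energy between the minima at the two ends of the path at B3LYP-D3(BJ)/def2-SVP in the gas phase. On the same geometries the more reliable ωB97M-V/def2-TZVP gives this step a reaction energy of +25.7 kcal/mol.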